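Bonds to make, read off `[CH:3]#[N+:2][CH2-:6].COc1ccc(C[C:9]#[CH:1])cc1>>COc1ccc(C[C:9]2=[CH:1][CH:3]=[N:2][CH2:6]2)cc1`: C3-C1 and C6-C9, the two new ones on the product side. The step drawn here, read from left to right, is a 1,3-dipolar cycloaddition of a nitrile ylide to an alkyne. Left side, for my own reference: the ylide is a three-atom chain of C3, N2 and C6. C3 bears one hydrogen and is triple-bonded to N2, which has the formal plus charge. C6 is a methylene end with the formal minus charge, singly bonded to N2. The alkyne partner has a terminal C1 bearing one hydrogen, triple-bonded to C9. C9 bears a benzylic methylene, and that methylene links to a benzene ring with a methoxy group para to it. On the right stands one neutral molecule, with a five-membered ring of C9, C1, C3, N2 and C6; nitrogen is its one heteroatom. No bond is gone as drawn. C1-C9 drops to a double bond. C3 and N2 are double-bonded in the ring, with N2 bearing no hydrogen. In the product the hydrogen-bearing C1 is bound to C3, and C9, with its benzylic methylene, is bound to the methylene carbon C6. The formal charges of the ylide are gone. Both levels are run on one set of geometries, from B3LYP-D3(BJ)/def2-SVP; all energies are electronic energies in the gas phase; each reaction energy is taken between the separate, relaxed molecules of the two sides. This step's reaction energy reads -93.7 kcal/mol at B3LYP-D3(BJ)/def2-SVP and -96.2 kcal/mol at ωB97M-V/def2-TZVP: the reaction energy shifts by -2.5 kcal/mol. Among the 296 steps counted for this class, the median shift is -2.9 kcal/mol, with eight of ten between -4.5 kcal/mol and -2.2 kcal/mol; this step is among those counted and lies inside that span. For a further step of this class, take 2.9 kcal/mol off the value at B3LYP-D3(BJ)/def2-SVP, and the result estimates its reaction energy at ωB97M-V/def2-TZVP, with a margin of 1.6 kcal/mol (how far the span above reaches from its median); it is the shift's spread that the margin measures: how near either level comes to the true value is another matter. Applied to this step, the rule turns -93.7 kcal/mol into -96.6 kcal/mol (less 2.9 kcal/mol), where ωB97M-V/def2-TZVP gives -96.2 kcal/mol, 0.4 kcal/mol away, inside the margin.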